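In the alpha-oxoketene `C[C:1](=[O:9])[CH:5]=[C:6]=[O:10]`, C1 bears a methyl group and a double bond to O9, and C5, with its one hydrogen, links C1 to C6, the ketene carbon, which holds a double bond to O10. In the alkyne `c1coc([C:4]#[CH:7])c1`, C4 bears a furan ring through a ring carbon, C7 bears one hydrogen, and a triple bond joins the two. The product `C[c:1]1[o:9][cH:7][c:4](-c2ccco2)[c:6](=[O:10])[cH:5]1` has a six-membered ring with one ring oxygen and a ring carbonyl, and carries a methyl group and the furan ring as substituents. The step drawn here, read from left to right, is a [4+2] cycloaddition of an alpha-oxoketene with an alkyne to a 4H-pyran-4-one.

Two bonds form, O9-C7 and C6-C4, so the two alkyne carbons enter a ring with O9, C1, C5 and C6. In the same step, C1-C5 gains double-bond character, O9-C1 drops to a single bond, and C5-C6 drops to a single bond. The triple bond C7-C4 becomes a double bond. O10 stays bonded to C6 as the carbonyl oxygen of the product. The methyl group on C1 and the furan ring on C4 keep their places.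

Two conventions apply to all that comes next. Barriers are counted from the complex of the two partners; unless something else is named they are given in electronic energy, in the gas phase, at B3LYP-D3(BJ)/def2-SVP. The bond orders are of Wiberg's kind, in the IAO basis. Where does the transition state lie? The transition state lies at 38% of the stretch of the path in which the bonds change. How high is it? The calculation gives a 22.3 kcal/mol barrier in electronic energy above the complex of the two partners at B3LYP-D3(BJ)/def2-SVP in the gas phase. Beside it stands a 28.4 kcal/mol barrier in electronic energy above the complex of the two partners at ωB97M-V/def2-TZVP//B3LYP-D3(BJ)/def2-SVP in the gas phase. How far have the bond changes come there? Judged by how far the bond changes have come at the transition state, 26% on average (under 40% early, over 60% late), the transition state is early; the per cent of the stretch says where it lies on the way, which is another measure. Along the path the bonds change in one stage.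

How long are O9-C7 and C6-C4 on the far side of the transition state? 52% into the stretch of the path in which the bonds change, the electronic energy at B3LYP-D3(BJ)/def2-SVP in the gas phase stands at 18.8 kcal/mol above the complex of the two partners; O9-C7 is 1.92 Å long (bond order 0.49), C6-C4 is 2.00 Å long (0.48). O9 is the oxygen on C1 and C7 is the alkyne carbon with the hydrogen; C4 is the alkyne carbon with the furan ring and C6 is the carbon that holds O10. How do the same two bonds stand further along the stretch? 97% into that stretch the energy stands at -29.2 kcal/mol; O9-C7 is 1.44 Å long (bond order 1.03), C6-C4 is 1.55 Å long (0.96). The point at 97% of that stretch is not the path's end: its energy stands 25.5 kcal/mol above the minimum at the product end of the path. The step has a reaction energy of -54.7 kcal/mol in electronic energy between the minima at the two ends of the path at B3LYP-D3(BJ)/def2-SVP in the gas phase.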